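The question is how high the barrier of `CC(=O)[N-:7]/[N+:2](C)=[N:5]/C(F)(F)F.CS[C:9]#[CH:6]>>CS[C:9]1=[CH:6][N:5](C(F)(F)F)[N:2](C)[N:7]1C(C)=O` stands, and how that figure shifts with the way it is quoted. In `CC(=O)[N-:7]/[N+:2](C)=[N:5]/C(F)(F)F`, N7 bears the negative charge and an acetyl group, N2 bears the positive charge and a methyl group, and N5 bears a trifluoromethyl group. In `[CH:6]#[C:9]SC`, C9 bears a methylthio group and C6 bears a hydrogen. The step drawn here, read from left to right, is a 1,3-dipolar cycloaddition of an azimine to an alkyne. The new bonds are N5-C6 and N7-C9. The N5-N2 double bond drops to a single bond and the C6-C9 triple bond drops to a double bond. The product ring holds N7, N2, N5, C6 and C9, five atoms in all.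

The forecaster reasoned that the trifluoromethyl and acetyl groups would pull electron density out of the nitrogen chain. It reasoned that the methylthio group would push density into the triple bond and make C6 the nucleophilic end. C6 should then meet an electrophilic N5. The forecaster argued that this matched polarization would bring the barrier below that of an unactivated pair. The forecaster judged the exchange of two pi bonds for two sigma bonds strongly favourable. Lost delocalisation in the nitrogen chain and lone-pair repulsion among three adjacent nitrogens should offset part of that gain. The forecaster concluded that the reaction energy would be clearly favourable yet short of extreme.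

Barriers are counted from the separated molecules; unless something else is named they are given in electronic energy, in the gas phase, at ωB97M-V/def2-TZVP//B3LYP-D3(BJ)/def2-SVP. The calculation gives a 13.0 kcal/mol barrier in electronic energy above the separated molecules at ωB97M-V/def2-TZVP//B3LYP-D3(BJ)/def2-SVP in the gas phase. The blind forecast of 17.0 kcal/mol for the barrier in electronic energy above the separated molecules at ωB97M-V/def2-TZVP//B3LYP-D3(BJ)/def2-SVP in the gas phase came out 4.0 kcal/mol too high.

Turning to the level of theory, keeping the structures of the saddle point and of the minima on both sides as B3LYP-D3(BJ)/def2-SVP gave them, the barrier in electronic energy above the separated molecules in the gas phase is 6.7 kcal/mol at B3LYP-D3(BJ)/def2-SVP, 11.3 kcal/mol at M06-2X/6-311+G(d,p), 13.3 kcal/mol at M06-2X/def2-TZVP, 10.6 kcal/mol at ωB97X-D/def2-SVP and 13.0 kcal/mol at ωB97M-V/def2-TZVP. Each of these levels also has a shift against the level of the geometries. First, set against B3LYP-D3(BJ)/def2-SVP, M06-2X/6-311+G(d,p)//B3LYP-D3(BJ)/def2-SVP raises the barrier, counted from the separated molecules, by 4.6 kcal/mol, both in electronic energy in the gas phase. Second, set against B3LYP-D3(BJ)/def2-SVP, M06-2X/def2-TZVP//B3LYP-D3(BJ)/def2-SVP raises the barrier, counted from the separated molecules, by 6.6 kcal/mol, both in electronic energy in the gas phase. Third, set against B3LYP-D3(BJ)/def2-SVP, ωB97X-D/def2-SVP//B3LYP-D3(BJ)/def2-SVP raises the barrier, counted from the separated molecules, by 3.9 kcal/mol, both in electronic energy in the gas phase.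

The medium comes last, in four continuum settings. With the first solvent, going from the gas phase to a conductor-like polarizable continuum model of acetonitrile at B3LYP-D3(BJ)/def2-SVP, in electronic energy, raises the barrier, counted from the separated molecules, by 3.1 kcal/mol. With that solvent in its second model, going from the gas phase to the SMD (solvation model based on density) continuum model of acetonitrile at B3LYP-D3(BJ)/def2-SVP, in electronic energy, raises the barrier, counted from the separated molecules, by 2.3 kcal/mol. With the other solvent, going from the gas phase to a conductor-like polarizable continuum model of toluene at B3LYP-D3(BJ)/def2-SVP, in electronic energy, raises the barrier, counted from the separated molecules, by 1.7 kcal/mol. Its second model completes the set: going from the gas phase to the SMD (solvation model based on density) continuum model of toluene at B3LYP-D3(BJ)/def2-SVP, in electronic energy, moves the barrier, counted from the separated molecules, by 0.5 kcal/mol, which counts as about the same.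

What remains is where the step leads. The path ends with a -54.1 kcal/mol reaction energy in electronic energy between the minima at the two ends of the path at ωB97M-V/def2-TZVP//B3LYP-D3(BJ)/def2-SVP in the gas phase. The path also shows a -53.2 kcal/mol reaction energy in electronic energy between the minima at the two ends of the path at B3LYP-D3(BJ)/def2-SVP in the gas phase. The step comes with a -65.1 kcal/mol reaction energy in electronic energy between the separate, relaxed molecules of the two sides at ωB97M-V/def2-TZVP//B3LYP-D3(BJ)/def2-SVP in the gas phase. The blind forecast of -40.0 kcal/mol for the reaction energy in electronic energy between the separate, relaxed molecules of the two sides at ωB97M-V/def2-TZVP//B3LYP-D3(BJ)/def2-SVP in the gas phase came out 25.1 kcal/mol too high.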